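Which bonds have to be made and broken is read off the reaction as drawn: `N[CH-:1]/[NH+:5]=[CH:3]\[C@H:7]1O[CH2:9]1>>N[CH:1]1[NH:5][CH:3]=[CH:7]O[CH2:9]1`. Sorted by what happens to the bonds, this step stands with steps that start from one molecule, from a public data set, recomputed alike, in which likewise a carbon-carbon bond forms, a carbon-carbon bond breaks, a carbon-carbon single bond becomes a double bond and a carbon-nitrogen double bond becomes a single bond. Of a structure only the changing bonds, and which of them have an atom in common, decide on membership; 9 non-hydrogen atoms is the largest member's size. C1-C9 is the bond to make and C9-C7 the bond to break. The reactant is an open chain ending in an epoxide. At one end stands C1, a carbon with one hydrogen, an amino group and a formal negative charge, bonded to N5. N5 bears one hydrogen and a formal positive charge and is drawn with a double bond to C3. C3 has one hydrogen and a single bond to C7, a stereocentre and a member of the three-membered ring. That ring holds C7, C9 and an unlabelled oxygen, with one hydrogen on C7 and two on C9. In the product the epoxide is gone. In its place stands a neutral six-membered ring, in the order C1, N5, C3, C7, oxygen, C9. C7-C3 rises to a double bond, with the oxygen on C7 and one hydrogen each on C3 and C7. C1 now bears its amino group, one hydrogen, N5 and C9, and N5 is a ring nitrogen with one hydrogen and no charge. Both barriers are electronic energies in the gas phase, counted from the minimum at the reactant end of the path, on geometries from B3LYP-D3(BJ)/def2-SVP. At B3LYP/def2-SVP this step's barrier is 29.0 kcal/mol, at B3LYP-D3(BJ)/def2-SVP 28.4 kcal/mol: a move by -0.6 kcal/mol. Over 38 steps of the class, computed alike, that change has a median of -1.3 kcal/mol; its middle eight tenths run from -2.1 kcal/mol to -0.4 kcal/mol: this step lies inside that span. Add the class's median to a barrier at B3LYP/def2-SVP: in eight of ten or more of these steps the sum lay within 0.9 kcal/mol of the barrier at B3LYP-D3(BJ)/def2-SVP; on a next step of the class allow for as much. This step's own barriers, 29.0 kcal/mol at B3LYP/def2-SVP and 28.4 kcal/mol at B3LYP-D3(BJ)/def2-SVP, differ by 0.6 kcal/mol; with the median added the sum reads 27.7 kcal/mol and misses by 0.7 kcal/mol: within the allowance; for this one step adding the median widens the miss. This step is one of the 38 steps counted.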